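`[N-:9]=[N+:3]=[O:2].C/[CH:8]=[CH:7]/CC#N>>C[C@@H:8]1[O:2][N:3]=[N:9][C@H:7]1CC#N`

`[N-:9]=[N+:3]=[O:2].C/[CH:8]=[CH:7]/C1OCCO1>>C[C@H:8]1[O:2][N:3]=[N:9][C@@H:7]1C1OCCO1`

As drawn, from left to right, either reaction is a 1,3-dipolar cycloaddition of nitrous oxide to an alkene.

The single change between the two structures is the group on C7. The cyanomethyl member carries a methylene bearing a cyano group there, and the 1,3-dioxolan-2-yl member carries a saturated ring of five atoms, two oxygens and three carbons, joined to C7 through the carbon that lies between the two oxygens. The rest of the drawing is common to both reactions. Nitrous oxide is a chain of three atoms, N9, N3 and O2, drawn with a negative formal charge on N9 and a positive one on N3. The alkene has its double bond between C8 and C7, with a methyl group on C8 and the changed group on C7, the two drawn trans to each other. Two bonds form: O2-C8 and N9-C7. C8-C7 drops to a single bond, O2-N3 drops to a single bond, and no bond breaks as drawn. The changed group therefore stands directly on a reacting atom, C7, which gains a bond to N9. Each product is a neutral ring of five atoms, O2, N3, N9, C7 and C8, with a double bond between N3 and N9, the methyl group on C8 and the changed group on C7.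

No structure is optimised anew for the other kind of energy: geometries and harmonic frequencies are those of B3LYP-D3(BJ)/def2-SVP; gaps of 1.0 kcal/mol or less are left uncalled; the zero of both barriers is the separated molecules; the level B3LYP-D3(BJ)/def2-SVP and the gas phase apply to every barrier here; the free energies are for 298.15 K, each molecule taken as an ideal gas at 1 atm; at the saddle point the two molecules move as one: of two molecules' translation and rotation only one molecule's is left, and the free energy counts that loss where the electronic energy does not.

The barriers in electronic energy are 23.8 kcal/mol for the cyanomethyl member and 22.2 kcal/mol for the 1,3-dioxolan-2-yl member: the 1,3-dioxolan-2-yl member has the lower barrier, by 1.6 kcal/mol.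

In free energy the calculation gives 35.6 kcal/mol for the cyanomethyl member and 33.9 kcal/mol for the 1,3-dioxolan-2-yl member: the 1,3-dioxolan-2-yl member has the lower barrier, by 1.7 kcal/mol.

The change from electronic energy to free energy moves the cyanomethyl member's barrier by +11.8 kcal/mol and the 1,3-dioxolan-2-yl member's by +11.7 kcal/mol; the 1,3-dioxolan-2-yl member's barrier less the cyanomethyl member's makes a gap of -1.6 kcal/mol before the change and of -1.7 kcal/mol after, a move of 0.1 kcal/mol.

Among 245 counted pairs that 216 reactions of the class form, barriers move by 12.1 kcal/mol in the median, gaps by 0.3 kcal/mol, each taken without its sign; in eight of ten pairs the gap moves by 0.6 kcal/mol at most; of the 136 pairs with a called gap in electronic energy the order is the same in free energy for 116, the other way round for none and too close to call for 20; this pair is one of those counted.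

Should a further pair of this class come up, the gap in electronic energy carries over to free energy as it is, within 0.6 kcal/mol in eight cases of ten; a barrier by itself moves by 12.1 kcal/mol in the median, at least twice as far as a gap (0.3 kcal/mol); the 0.6 kcal/mol comes from the spread of the gaps' moves and says nothing of the error of the harmonic treatment.

The gap of this pair moves by 0.1 kcal/mol, which lies within the 0.6 kcal/mol that covers eight cases of ten; and the order stands: the lower barrier is the 1,3-dioxolan-2-yl member's in electronic energy and in free energy.

How often such an estimate holds was counted on some computed cases of the class; for further cases it may hold less often.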